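`C=[C:6](/[CH:2]=[N:7]\O)[CH:9](C)[CH3:8]`

N7-H8 has to form, and C8-H8 and C9-C6 have to break, in the step `C=[C:6](/[CH:2]=[N:7]\O)[CH:9](C)[CH3:8]>>C[CH:9]=[CH2:8].C=[C:6]=[CH:2][NH:7]O`. What is called its class here: steps of two public data sets, computed anew, whose bonds form, break and change in order between the same elements and in the same pattern as this one's. The reactant is one open-chain molecule, an oxime, with no ring and no formal charge as drawn. C2 bears one hydrogen and has a double bond to N7, and N7 carries a hydroxyl group. C2 is joined by a single bond to C6, the branching carbon of the chain. C6 has a double bond to a terminal methylene group and a single bond to C9. C9 is a methine carbon that bears one hydrogen, one methyl group and the methyl carbon C8, and H8 is one of the three hydrogens on C8. H8 leaves C8 and ends on N7, the nitrogen of the oxime, and the loss of C9-C6 cuts the chain into two molecules. At the saddle point the reacting atoms N7, H8, C8, C9, C6 and C2 form a ring of six atoms. One product is propene, `[CH2:8]=[CH:9]C`, in which C9-C8 has risen to a double bond. The other is the allene `C=[C:6]=[CH:2][NH:7]O`: C6 keeps its methylene group and gains a double bond to C2, C2-N7 has dropped to a single bond, and N7 bears the former H8 beside its hydroxyl group. Geometries from B3LYP-D3(BJ)/def2-SVP; on them electronic energies in the gas phase, barriers from the minimum at the reactant end of the path. This step's barrier reads 75.8 kcal/mol at B3LYP/def2-SVP and 74.8 kcal/mol at B3LYP-D3(BJ)/def2-SVP, a move by -1.0 kcal/mol. Of its class 41 steps are computed alike: for them that move has a median of -0.8 kcal/mol, and eight of ten lie between -1.3 kcal/mol and -0.3 kcal/mol: this step lies inside that span. What to allow for on a next step of this class computed alike: 0.5 kcal/mol around the barrier at B3LYP/def2-SVP with the class's median added, as in eight of ten or more of these steps. On this step itself 75.8 kcal/mol with the median added gives 75.0 kcal/mol, 0.2 kcal/mol from the 74.8 kcal/mol at B3LYP-D3(BJ)/def2-SVP: within that allowance; taken as it is, the barrier at B3LYP/def2-SVP misses that at B3LYP-D3(BJ)/def2-SVP by 1.0 kcal/mol; this step is itself among the 41 steps counted.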